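Before trusting any number, look at what is drawn. The first reactant, `C[N:4]=[N+:2]=[N-:5]`, is a chain of three nitrogen atoms: N4 carries a methyl group, N2 in the middle bears the formal positive charge, and the terminal N5 bears the formal negative charge. The second reactant, `COC[C:3](C(=O)OC)=[CH2:9]`, has a carbon-carbon double bond between C3 and C9. C9 is a plain methylene end. C3 carries two groups, a methyl ester and a methoxymethyl group, and no hydrogen.

The product, `COC[C@@:3]1(C(=O)OC)[N:4](C)[N:2]=[N:5][CH2:9]1`, is a ring of five atoms. Reading round it gives C3, N4, N2, N5 and C9. Two bonds form, N4-C3 and N5-C9. In the drawing C3-C9 drops to a single bond, and N4-N2 drops to a single bond as well. C3 ends with four different neighbours and becomes a stereocentre. At the saddle point the reacting atoms form a ring of five atoms, with the ester carbonyl group s-trans to the C3-C9 double bond.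

So much for the drawing. What has to be known now? How does the path run, in one piece or with a stop on the way? Where on it does the transition state lie? How high is the barrier? And how far apart do the atoms of the two new bonds stand at each end of the path?

Words need fixing before numbers arrive: bond orders are Wiberg bond orders in the IAO basis. For the energies, what follows is electronic energy at B3LYP-D3(BJ)/def2-SVP in the gas phase wherever nothing else is named, with each barrier counted from the complex of the two partners.

On the course of the path, the path has a single stage.

Start at the reactant end and look at the two gaps that have to close, the one from N4 to the substituted carbon and the one from N5 to the methylene carbon. The calculation finds that at 5% of the stretch of the path in which the bonds change the electronic energy at B3LYP-D3(BJ)/def2-SVP in the gas phase is 7.9 kcal/mol above the complex of the two partners, with N4-C3 at 2.55 Å (bond order 0.05), N5-C9 at 2.51 Å (0.08).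

The next thing to ask is where the top of the profile stands. According to the computed path, the transition state comes at 45% of the stretch of the path in which the bonds change, and judged by how far the bond changes have come, the transition state is early.

How much does the top cost? The path's own answer is a 17.8 kcal/mol barrier in electronic energy above the complex of the two partners at B3LYP-D3(BJ)/def2-SVP in the gas phase. A sceptic wants a second opinion on the same geometry, and that second opinion is a 21.5 kcal/mol barrier in electronic energy above the complex of the two partners at ωB97M-V/def2-TZVP//B3LYP-D3(BJ)/def2-SVP in the gas phase.

What remains is the product end. Look again at the same two contacts, now as ring bonds, and at the energy against the starting complex. Near the end of the computed path, at 97% of the stretch of the path in which the bonds change the electronic energy at B3LYP-D3(BJ)/def2-SVP in the gas phase is 11.8 kcal/mol below the complex of the two partners, with N4-C3 at 1.63 Å (bond order 0.85), N5-C9 at 1.51 Å (0.97).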